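The ring of atoms in which the bonds change belongs to the saddle point of `C/[CH:6]=[CH:2]/[CH2:4][O:3]/[CH:7]=[CH:9]/c1cccnc1>>C[C@H:6]([CH:2]=[CH2:4])[C@H:9](c1cccnc1)[CH:7]=[O:3]`, where the reacting atoms C6, C2, C4, O3, C7 and C9 form a ring of six atoms in a chair. Read along its chain, the reactant, an allyl vinyl ether, gives these atoms in that same sequence. C6 carries the methyl group and is joined by a double bond to C2. C2 is bonded to the methylene carbon C4, and C4 to the ether oxygen O3. O3 is bonded to C7, and C7 is joined by a double bond to C9, which carries the nitrogen-containing ring. Both double bonds are drawn trans.

The step is a Claisen rearrangement. The two ends of the chain, C6 and C9, are unconnected in the reactant, and they are the atoms that meet: C9-C6 forms. In the middle of the chain, O3-C4 breaks. One bond thus forms and one breaks, and four further bonds change order. On the oxygen side, C7-O3 rises to a double bond, which turns the ether oxygen into the carbonyl oxygen of an aldehyde, and C9-C7 drops to a single bond. On the other side, C2-C6 drops to a single bond and C4-C2 rises to a double bond, so C4 becomes the terminal methylene of a vinyl group.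

Reactant and product are isomers, and the nitrogen-containing ring and the methyl group stand outside the bonds that change. In the product, C6 bears the methyl group, the vinyl group, a hydrogen and C9, while C9 bears the nitrogen-containing ring, the aldehyde carbon C7, a hydrogen and C6. Each of these two carbons is a stereocentre, and the product is drawn with a defined configuration at both.

No structure was relaxed in a solvent: each number there rests on single points at the gas-phase geometries and is set against the gas phase; energies are electronic, at B3LYP-D3(BJ)/def2-SVP, the barrier counted from the minimum at the reactant end of the path; 0.5 kcal/mol or less counts as about the same. The calculation gives the step a barrier of 24.1 kcal/mol in the gas phase. Acetonitrile lowers the barrier by 1.1 kcal/mol in the conductor-like model and lowers it by 0.1 kcal/mol in SMD: the second counts as about the same as in the gas phase. Toluene lowers the barrier by 0.6 kcal/mol in the conductor-like model and raises it by 0.4 kcal/mol in SMD: the second counts as about the same as in the gas phase. In the conductor-like model the barrier comes out about the same in acetonitrile and in toluene: 0.5 kcal/mol apart. Charges are IAO charges. The labelled atoms are C6, C2, C4, O3, C7 and C9 as drawn, and at them C9-C6 forms, O3-C4 breaks, C7-O3 rises to a double bond, C4-C2 rises to a double bond, C9-C7 drops to a single bond and C2-C6 drops to a single bond. The labelled atoms bear 0.19 e more charge, whatever its sign, at the transition state than at the reactant end of the path. Of every 100 steps computed alike whose labelled atoms bear over 0.10 e more charge, signs aside, at the transition state, acetonitrile in the conductor-like model lowers the barrier in 64, leaves it about the same in 20 and raises it in 16: this step is one of the 64 with the lower barrier; in SMD acetonitrile leaves this step's barrier about the same.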